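`c1csc([C:9]#[N+:5][O-:4])c1.C1CC1[C:6]#[CH:3]`

The ring in which the bonds change has five atoms, O4, N5, C9, C6 and C3, and the step as drawn is `c1csc([C:9]#[N+:5][O-:4])c1.C1CC1[C:6]#[CH:3]>>c1csc(-[c:9]2[n:5][o:4][cH:3][c:6]2C2CC2)c1`. As drawn, from left to right, this step is a 1,3-dipolar cycloaddition of a nitrile oxide to an alkyne. Partner A is `[O-:4][N+:5]#[C:9]c1cccs1`, which bears O4, N5 and C9, and partner B is `[CH:3]#[C:6]C1CC1`, which bears C3 and C6.

Reading the drawing, C9 carries the thiophene ring and is triply bonded to N5, which holds O4; N5 bears a formal positive charge and O4 a formal negative one. In partner B a triple bond joins C6, which carries the cyclopropyl group, to C3, which carries a hydrogen. Two bonds form, C9-C6 and O4-C3, and the new ring then holds the thiophene ring and the cyclopropyl group on adjacent atoms. Several questions are open. Does the path stop at an intermediate? How long are the two new contacts at the saddle point, and how far has each bond come there? Does charge pass between the partners?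

The path runs in one stage. The optimised saddle point has lengths of 2.24 Å for C9-C6 and 2.25 Å for O4-C3 at the transition state. At the other end of the path stand a C9-C6 distance of 1.44 Å at the product end of the path and an O4-C3 distance of 1.34 Å.

To follow the bonding, note that bond orders are Wiberg bond orders in the IAO basis and charges are IAO charges, at B3LYP-D3(BJ)/def2-SVP. The bond order of C9-C6 at the transition state, 0.25, and that of O4-C3, 0.23, are about the same. In the same structure, the remaining ring bonds carry a bond order of 1.42 for N5-O4 at the transition state, a bond order of 2.04 for C9-N5 and a bond order of 2.56 for C6-C3. As for progress, C9-C6 has made 21% of its change in bond order, and O4-C3 has made 19% of its change in bond order. At the transition state, C9-C6 and O4-C3 are about equally far along. This is an early transition state. On the question of charge, the calculation finds a net charge of -0.02 e on partner A at the transition state and a net charge of 0.02 e on partner B at the transition state.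

How high is the climb to this structure, and where does the step end? Unless something else is named, an energy here is an electronic energy at ωB97M-V/def2-TZVP on geometries from B3LYP-D3(BJ)/def2-SVP in the gas phase and a barrier is counted from the complex of the two partners. Reaching the saddle point means crossing a barrier that comes to 20.0 kcal/mol above the complex of the two partners, in electronic energy at ωB97M-V/def2-TZVP//B3LYP-D3(BJ)/def2-SVP in the gas phase. The path closes with a reaction energy that comes to -78.1 kcal/mol between the minima at the two ends of the path, in electronic energy at ωB97M-V/def2-TZVP//B3LYP-D3(BJ)/def2-SVP in the gas phase.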